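Let us begin with what sits on the alkene carbons. Look at `O=C(C(F)(F)F)[C:7]1=[CH:2]CCC1`: C7 of the five-membered ring carries a trifluoroacetyl group, and C2, the other alkene carbon, carries a hydrogen. The second alkene, `FC(F)[C:7]1=[CH:2]CCC1`, has a difluoromethyl group in that same place on C7. The partner in both cases is the nitrone `C=[N+]([O-])CC`, and the step on the board is `CC[N+:9](=[CH2:1])[O-:3].O=C(C(F)(F)F)[C:7]1=[CH:2]CCC1>>CC[N:9]1[CH2:1][C@:7]2(C(=O)C(F)(F)F)CCC[C@@H:2]2[O:3]1`. The nitrone brings C1 to C7 and O3 to C2, so C1-C7 forms, O3-C2 forms, and C7-C2 and C1-N9 each drop to a single bond. The group we change sits directly on an atom that gains a bond.

What would one expect from these drawings alone? The forecaster reasoned that a nitrone would react fastest with an alkene that has a low-lying empty orbital. It judged that the trifluoroacetyl carbonyl would stay conjugated with the double bond and polarize it strongly. The forecaster expected the nucleophilic oxygen O3 to attack the polarized carbon C2. It thought the difluoromethyl group could withdraw only inductively. That alkene should then behave like an ordinary cyclopentene. The forecaster concluded that the trifluoroacetyl member would have the lower barrier, and it guessed a definite figure for the gap.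

The setting, unless another is named: electronic energy, ωB97M-V/def2-TZVP//B3LYP-D3(BJ)/def2-SVP, the gas phase, with a barrier measured from the separated molecules. The blind forecast that the trifluoroacetyl member would have the lower barrier holds: the barrier in electronic energy above the separated molecules at ωB97M-V/def2-TZVP//B3LYP-D3(BJ)/def2-SVP in the gas phase for the difluoromethyl member, 14.0 kcal/mol, is higher than that for the trifluoroacetyl member, 8.2 kcal/mol. On the size of the gap, the blind forecast of 5.0 kcal/mol for the gap by which the trifluoroacetyl member would lie below the other, both barriers taken in electronic energy above the separated molecules at ωB97M-V/def2-TZVP//B3LYP-D3(BJ)/def2-SVP in the gas phase, came out 0.8 kcal/mol too small, which counts as a hit. Set side by side in the calculation, the barrier in electronic energy above the separated molecules at ωB97M-V/def2-TZVP//B3LYP-D3(BJ)/def2-SVP in the gas phase of the trifluoroacetyl member lies 5.8 kcal/mol below that of the difluoromethyl member.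

Now we walk through the two saddle points. By bond order is meant the Wiberg bond order in the IAO basis, by charge the IAO charge, at B3LYP-D3(BJ)/def2-SVP. We start at C7, the atom that carries the group, and ask how long the forming bond C1-C7 is. C1-C7 at the transition state of the difluoromethyl member, 2.18 Å, is shorter than that bond at the transition state of the trifluoroacetyl member, 2.41 Å. Across the alkene, at C2, the partner bond is O3-C2. O3-C2 at the transition state of the difluoromethyl member, 2.09 Å, is longer than that bond at the transition state of the trifluoroacetyl member, 1.78 Å.

How far has each bond come within its own member? At the transition state of the difluoromethyl member, C1-C7 and O3-C2 are about equally far along. Turning to the trifluoroacetyl member, O3-C2 is further along than C1-C7 at the transition state of the trifluoroacetyl member. And where along the path does each saddle point stand? The transition state of the difluoromethyl member is early, and the transition state of the trifluoroacetyl member is central.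

Now the charges on the reacting atoms, taken one atom at a time. On the carbon that carries the group, the charge on C7 at the transition state of the difluoromethyl member, -0.09 e, is more positive than that at the transition state of the trifluoroacetyl member, -0.15 e. At the alkene carbon with the hydrogen, the charge on C2 at the transition state of the difluoromethyl member, -0.05 e, is more negative than that at the transition state of the trifluoroacetyl member, 0.03 e. For the nitrone oxygen, the charge on O3 at the transition state of the trifluoroacetyl member, -0.38 e, is more positive than that at the transition state of the difluoromethyl member, -0.44 e.

Where does the step end? The reaction energy in electronic energy between the separate, relaxed molecules of the two sides at ωB97M-V/def2-TZVP//B3LYP-D3(BJ)/def2-SVP in the gas phase for the trifluoroacetyl member, -33.1 kcal/mol, is higher than that for the difluoromethyl member, -38.5 kcal/mol. We also keep a second pair of barriers on the board: the barrier in electronic energy above the separated molecules at B3LYP-D3(BJ)/def2-SVP in the gas phase for the trifluoroacetyl member, 3.7 kcal/mol, is lower than that for the difluoromethyl member, 7.4 kcal/mol.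

Does the barrier go with the C1-C7 distance at the transition state?

In this pair the lower barrier in electronic energy above the separated molecules at ωB97M-V/def2-TZVP//B3LYP-D3(BJ)/def2-SVP in the gas phase goes with the longer C1-C7 distance at the transition state.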